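Which groups sit on or next to the reacting atoms in `C[C:5](C)=[S+:4][O-:2].CC(=O)c1ccc([C:6]#[CH:3])cc1>>CC(=O)c1ccc([C:6]2=[CH:3][C:5](C)(C)[S:4][O:2]2)cc1`?

The step drawn here, read from left to right, is a 1,3-dipolar cycloaddition of a sulfine (a thiocarbonyl oxide) to an alkyne.

In the sulfine `C[C:5](C)=[S+:4][O-:2]`, C5 bears two methyl groups and no hydrogen, and a double bond joins it to S4. S4 carries a formal positive charge and bears O2, which carries a formal negative charge. In the alkyne `[CH:3]#[C:6]c1ccc(C(C)=O)cc1`, C3 is the terminal carbon and bears one hydrogen. C6 is the inner carbon and bears a benzene ring, and the ring carbon opposite the point of attachment carries an acetyl group.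

Which atoms of the alkyne meet which ends of the sulfine?

The carbon end, C5, meets C3, the alkyne carbon with the hydrogen, and C5-C3 is a new bond. The oxygen end, O2, meets C6, the alkyne carbon with the benzene ring, and O2-C6 is a new bond. Two bonds form in this one step. At the saddle point the reacting atoms form a ring of five atoms.

What becomes of the bonds already there?

C5-S4 drops to a single bond. C3-C6, a triple bond in the alkyne, is drawn as a double bond in the product.

What is new in the product?

`CC(=O)c1ccc([C:6]2=[CH:3][C:5](C)(C)[S:4][O:2]2)cc1` holds a new five-membered ring of three carbons, one sulfur and one oxygen. S4 and O2 carry no formal charge in it. C5 keeps its two methyl groups, C3 its hydrogen, and C6 its benzene ring, with the acetyl group untouched.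

Barriers from the separated molecules, in electronic energy, in the gas phase, on geometries optimised at B3LYP-D3(BJ)/def2-SVP.

From B3LYP/def2-SVP to B3LYP-D3(BJ)/def2-SVP this step's barrier goes from 20.7 kcal/mol to 12.6 kcal/mol: by -8.1 kcal/mol.

Among the 511 steps of its class computed alike the median move is -8.9 kcal/mol; between -10.6 kcal/mol and -6.8 kcal/mol lie eight of ten: this step lies inside that span.

The barrier at B3LYP/def2-SVP with the class's median added came within 2.1 kcal/mol of the barrier at B3LYP-D3(BJ)/def2-SVP in eight of ten or more of these steps: allow for as much on a next step of the class.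

For this step too the sum came within the allowance: 11.8 kcal/mol, 0.8 kcal/mol from its barrier at B3LYP-D3(BJ)/def2-SVP. On the same geometries the more reliable ωB97M-V/def2-TZVP gives this step a barrier of 23.4 kcal/mol.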